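`C[CH:7]([C:1]([NH:4][c:5]1c2nc(-c3ccccc3)c(-c3ccccc3)nc2nc(N)[n:2]1)=[O:6])[CH3:8]` Start at the far left of the drawing, with the methyl groups on C7, one of them labelled C8; together with C7 they make the isopropyl group. C7 is bonded to the carbonyl carbon C1, which holds O6 and leads on to N4. N4 carries H4 and, through C5, a fused pair of six-membered rings. The ring holding C5 also holds N2, with an amino group on the next carbon along; the other ring carries phenyl rings on neighbouring carbons. Everything turns on C1-N4, the link between the carbonyl side and the ring side. No bond forms or breaks: this is a turn around the bond from carbon to nitrogen of an N-aryl amide. All figures below have a single origin. Both energies and geometries were taken from OrbMol v2 (a neural network potential).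

The forecaster saw the drawing, the kind of step and a note on the starting form, and no number. It read the start as the ordinary amide arrangement, with C5 syn to O6, H4 turned away from the oxygen and toward a ring nitrogen, and the isopropyl group far from the ring. It reasoned that turning C1-N4 would break the overlap of the N4 lone pair with the carbonyl, and that the pull of the electron-hungry ring had already weakened this overlap, which put the barrier below that of a simple alkyl amide. It also allowed that N4 could pyramidalise a little or hold on to its ring conjugation at the transition state, partly paying back the lost amide resonance. For the end, it pictured the ring beside the isopropyl group and H4 beside O6, and judged that crowding, some ring twisting and a lost dipole alignment made that form less stable, though a contact from H4 or the C7 hydrogen to a ring nitrogen might offset part of the cost. Finally, it expected C1-N4 to stretch at the saddle point as its partial double bond character went.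

Now the calculation. OrbMol v2 mimics ωB97M-V in def2-TZVPD. At the start C5 stands on the side of O6, and at the end H4 does. The torsion angle O6-C1-N4-H4 is about 150° at the start, 72° at the saddle point and about 20° at the end. At the saddle point the torsion angle O6-C1-N4-C5 comes to -75°; it is about -5° at the start and about 180° at the end. At the transition state both groups on N4 lean toward O6, one on each face of the carbonyl plane. At the saddle point C1-N4 comes to 1.46 Å; it is 1.39 Å at the start and 1.40 Å at the end. The guess for the axis at the transition state, 1.44 Å, proved 0.02 Å too short. At the transition state the total of the bond angles around N4 comes to about 350°; it is 356° at the start and 356° at the end. Watch the neighbours too. C7-C1 turns as well on the way, and the torsion C8-C7-C1-O6 moves from about -135° at the start to -82° at the saddle point and to about 10° at the end. The group joined through N4-C5 turns as well, and the twist about N4-C5 (zero when flat) moves from about 40° through about 20° in the transition structure to about 45°. Only one of the two ways over the top was followed.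

Energy next. The scale is gas-phase electronic energy, from the first minimum, unless said otherwise. Getting to the top takes a climb of 5.4 kcal/mol in electronic energy to the saddle point. The path began from a single initial conformer. Thermal corrections give 5.3 kcal/mol as the free energy of activation at 298 K and one atmosphere (low modes treated after Grimme). On the barrier in electronic energy the forecaster named 15.0 kcal/mol, which is 9.6 kcal/mol too high. The end form faces 4.2 kcal/mol in electronic energy for the reverse step. The end lies 1.2 kcal/mol above the start in electronic energy. In free energy at 298 K, end minus start is 0.7 kcal/mol. On the end minus the start in electronic energy the forecaster said 5.0 kcal/mol, which is 3.8 kcal/mol too high.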